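`C[S@@H+:8][Si-:7](c1ccc(Br)cc1)c1ccc(Br)cc1`

Two para-bromophenyl groups sit on the silicon atom Si7 of the reactant, and a methyl group and the hydrogen H8 sit on the sulfur atom S8, which is bonded to Si7: `C[S@@H+:8][Si-:7](c1ccc(Br)cc1)c1ccc(Br)cc1>>C[S:8][SiH:7](c1ccc(Br)cc1)c1ccc(Br)cc1`. The step drawn here, read from left to right, is a shift of a hydrogen from sulfur to silicon in the Lewis adduct of a silylene with a single thiol molecule, the second half of the insertion into the S-H bond, computed in the gas phase. In the reactant, Si7 has three bonds, to S8 and to one ring carbon of each aryl group, and it bears a formal negative charge. S8 also has three bonds, to Si7, to the methyl carbon and to H8, and it bears a formal positive charge. The two formal charges stand on directly bonded atoms, and the molecule as a whole is neutral. Each of the two six-membered rings carries one bromine atom, para to the carbon bonded to Si7, and the two aryl groups are alike as drawn. H8 is the one hydrogen on S8, and Si7 bears no hydrogen in the reactant. The S8-H8 bond breaks, and the Si7-H8 bond forms. In the product, Si7 has four bonds, to S8, to the former H8 and to the two aryl groups, and S8 has two, to Si7 and to the methyl carbon. Neither atom bears a formal charge in the product. The structures are the gas-phase ones throughout, and a solvent model is laid on them in single-point calculations; barriers are heights above the reactant at its lowest located minimum; the level is B3LYP-D3(BJ)/def2-SVP throughout, and the kind of energy is electronic. This step has a barrier of 13.3 kcal/mol in the gas phase and one of 15.2 kcal/mol in a conductor-like polarizable continuum model of toluene: the change of medium shifts the barrier by +1.9 kcal/mol. Looking at all 141 counted steps of this class, the shift of the barrier has +2.0 kcal/mol as its median and +1.5 kcal/mol to +2.4 kcal/mol as the span of eight in ten; this step belongs to those counted and lies within that span. Where a further step of this class comes in, to get the barrier in the conductor-like model of toluene, add 2.0 kcal/mol to the one in the gas phase; the margin on that is 0.5 kcal/mol, the span's greatest distance from the median; the margin is as wide as the shift scatters in the class and says nothing of a model's accuracy. Taking this step as the case, 13.3 kcal/mol plus 2.0 kcal/mol is 15.3 kcal/mol, while the conductor-like model of toluene gives 15.2 kcal/mol; the gap, 0.1 kcal/mol, lies inside the margin; had nothing been added, 1.9 kcal/mol would lie between the two.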